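The question is how far apart the barriers of the step `C#[C:6][CH:7](C)[OH:8].N=[C:1]=[O:5]>>C[CH:7]=[O:8].[H]/N=[C:1](/[OH:5])[C:6]#C` lie in two kinds of calculation on one set of geometries, and what carries over to a next step of its class. In the alcohol `C#[C:6][CH:7](C)[OH:8]`, C7 bears a methyl group, one hydrogen and the hydroxyl group O8-H8, and its neighbour C6 is the inner carbon of a terminal alkyne. In isocyanic acid `N=[C:1]=[O:5]`, C1 stands between O5 and a nitrogen that bears one hydrogen, with a double bond to each. The class of this step gathers steps that start from two molecules, drawn from a public data set and recomputed alike, in each of which, as here, a carbon-carbon bond forms, a hydrogen-oxygen bond forms, a carbon-carbon bond breaks, a hydrogen-oxygen bond breaks, a carbon-oxygen single bond becomes a double bond and a carbon-oxygen double bond becomes a single bond. Membership goes by the changing bonds and by which of them share an atom, not by what else the molecules bear; the largest member has 10 non-hydrogen atoms. In this step C7-C6 breaks and C6-C1 forms: the ethynyl group leaves C7 and ends on C1. O8-H8 breaks and H8-O5 forms, which passes the hydroxyl hydrogen from O8 to O5. C7-O8 rises to a double bond, and C1-O5 drops to a single bond. At the saddle point the reacting atoms form a ring of six atoms: C1, C6, C7, O8, H8 and O5. The products are acetaldehyde `C[CH:7]=[O:8]`, whose C7 now bears a carbonyl oxygen, and the imidic acid `[H]/N=[C:1](/[OH:5])[C:6]#C`, whose C1 now bears the ethynyl group and a hydroxyl group. Electronic energies in the gas phase, barriers from the separated molecules; both levels on geometries from B3LYP-D3(BJ)/def2-SVP. From B3LYP/def2-SVP to B3LYP-D3(BJ)/def2-SVP this step's barrier goes from 47.6 kcal/mol to 42.7 kcal/mol: by -4.9 kcal/mol. The 119 steps of its class computed alike show -6.4 kcal/mol in the median for that change, eight of ten between -8.1 kcal/mol and -5.0 kcal/mol: this step lies over the upper end of that span. What carries over to a next step computed alike is the barrier at B3LYP/def2-SVP plus the class's median, with an allowance of 1.7 kcal/mol, as an estimate of the barrier at B3LYP-D3(BJ)/def2-SVP: of the steps counted, eight of ten or more bear that out. For this step the sum of 47.6 kcal/mol and the median is 41.2 kcal/mol; the barrier at B3LYP-D3(BJ)/def2-SVP is 42.7 kcal/mol, 1.5 kcal/mol away, within the allowance; without the median the distance is 4.9 kcal/mol; the allowance is the longer of the span's two sides from the median, so a step beyond the end nearer the median can still lie within the allowance. The 119 steps counted include this step.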